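First the drawing. In the ring of `C[c:7]1c(=O)o[cH:1][cH:6][cH:4]1`, C7 carries a methyl group and stands next to the carbonyl carbon. C1 carries a hydrogen and stands next to the ring oxygen. In `c1csc([C:9]#[CH:2])c1`, C9 carries the thiophene ring and C2 carries a hydrogen. Now the whole step: `C[c:7]1c(=O)o[cH:1][cH:6][cH:4]1.c1csc([C:9]#[CH:2])c1>>C[C@@:7]12C(=O)O[C@@H:1]([CH:6]=[CH:4]1)[C:9](c1cccs1)=[CH:2]2`. The step drawn here, read from left to right, is a Diels-Alder reaction of a 2-pyrone with an alkyne.

I read the bonds off the drawing. Two bonds form: C7-C2 and C1-C9. C2-C9 is a triple bond on the left and a double bond on the right. C4-C6 is a double bond in the drawn product. I am sure of that much.

Now the expectations from these structures. The forecaster expected the path to run in one stage. It reasoned that a pyrone and an alkyne would give no zwitterionic intermediate. The forecaster expected C1-C9 to change before C7-C2. It thought that the methyl group on C7 would hold C7-C2 back. It argued that conjugation with the thiophene ring on C9 would help C1-C9 forward, which is probably mistaken: such conjugation usually favours bonding at the far alkyne carbon, C2. The forecaster expected a barrier above those of activated partners, because the pyrone ring would lose its special stabilisation and the alkyne would bring weak activation. The forecaster judged the transition state central.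

I commit to following the path from the reactant end. I need my conventions first. Unless something else is named, an energy here is an electronic energy at B3LYP-D3(BJ)/def2-SVP in the gas phase, and a barrier is counted from the complex of the two partners. The bond orders are of Wiberg's kind, in the IAO basis. Where does the transition state lie? The transition state lies at 42% of the stretch of the path in which the bonds change. I check C7-C2 and C1-C9 there. 42% into the stretch of the path in which the bonds change, the electronic energy at B3LYP-D3(BJ)/def2-SVP in the gas phase stands at 27.4 kcal/mol above the complex of the two partners; C7-C2 is 2.16 Å long (bond order 0.37), C1-C9 is 2.28 Å long (0.31). And the position of this transition state by bond order? The blind forecast that the transition state would be central does not hold: the two forming bonds have made 34% of their change in bond order at the transition state, on average: by that measure (under 40% early, over 60% late) it is early; where it lies on the way, in per cent of the stretch, is another measure.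

How high is the barrier? The calculation puts it at a 29.6 kcal/mol barrier in electronic energy above the complex of the two partners at ωB97M-V/def2-TZVP//B3LYP-D3(BJ)/def2-SVP in the gas phase. Beside it stands a 27.4 kcal/mol barrier in electronic energy above the complex of the two partners at B3LYP-D3(BJ)/def2-SVP in the gas phase. The blind forecast of 26.0 kcal/mol for the barrier in electronic energy above the complex of the two partners at B3LYP-D3(BJ)/def2-SVP in the gas phase lies 1.4 kcal/mol under the calculated value and counts as a hit.

I take each new bond in turn. C7-C2 reaches half of its change at 51% of the stretch of the path in which the bonds change. C1-C9 reaches half of its change at 55% of that stretch. And the sequence of the two new bonds? The blind forecast that C1-C9 would change before C7-C2 along the path has the numbers leaning against it: they put C7-C2 ahead, though not by enough on every measure for a firm call. On to the shape of the path: the forecast that the path would run in one stage holds: the path runs in one stage.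

Next I look again at C7-C2 and C1-C9. 97% into the stretch of the path in which the bonds change, the electronic energy at B3LYP-D3(BJ)/def2-SVP in the gas phase stands at 12.9 kcal/mol below the complex of the two partners; C7-C2 is 1.65 Å long (bond order 0.92), C1-C9 is 1.64 Å long (0.91). The point at 97% of that stretch is not the path's end: its energy stands 14.4 kcal/mol above the minimum at the product end of the path. The calculation closes with a -27.3 kcal/mol reaction energy in electronic energy between the minima at the two ends of the path at B3LYP-D3(BJ)/def2-SVP in the gas phase.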